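Stand with me at the reactant end of the path, where both partners are exactly as drawn. Here is the step you are going to follow: `O=[N+]([O-])c1ccc([S-:8])cc1.C=C[CH2:4][Br:5]>>C=C[CH2:4][S:8]c1ccc([N+](=O)[O-])cc1.[Br-:5]`. What do you see on the left? A benzene ring carries a nitro group and, in the para position, a sulfur atom, S8, with a negative charge. Beside it lies a three-carbon chain with a terminal double bond, and its methylene carbon, C4, holds the bromine atom Br5. What do you see on the right? The same ring and the same chain, now joined through S8 and C4, and a free bromide anion. The step drawn here, read from left to right, is a bimolecular nucleophilic substitution of an alkyl halide by an anion.

Now compare the two sides of the arrow, atom by atom. Two bonds change. S8-C4 forms. C4-Br5 breaks, and Br5 leaves as the bromide anion. The negative charge that stands on S8 on the left therefore stands on Br5 on the right, and the nitro group and the double bond appear unchanged on both sides.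

You need two conventions for what comes next. The level is B3LYP-D3(BJ)/ma-def2-SVP (with p functions on hydrogen) in a conductor-like polarizable continuum model of acetonitrile, the energies are given in electronic energy and a barrier is counted from the complex of the two partners, unless something else is named; the geometries were optimised in that medium too. The charges are IAO charges and the bond orders are of Wiberg's kind, in the IAO basis.

Let us set off along the path, and keep one plain statement in mind as you go: along the path the bonds change in one stage. Where does the transition state lie? The transition state is reached at 35% of the stretch of the path in which the bonds change. How far have the two bonds come there? Early or late is judged here by the bond orders: on average the two forming and breaking bonds have come 36% of their way at the transition state (early under 40%, late over 60%), which makes it early; the place on the way, in per cent of the stretch, is a second measure.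

Keep your eyes on C4, the carbon between S8 and Br5. What are the distances and bond orders around C4 at that point? 35% into the stretch of the path in which the bonds change, the electronic energy at B3LYP-D3(BJ)/ma-def2-SVP (with p functions on hydrogen) in a conductor-like polarizable continuum model of acetonitrile stands at 8.4 kcal/mol above the complex of the two partners; S8-C4 is 2.81 Å long (bond order 0.21), C4-Br5 is 2.50 Å long (0.45). And how high is the barrier? The climb comes out as a barrier of 8.4 kcal/mol at B3LYP-D3(BJ)/ma-def2-SVP (with p functions on hydrogen) in a conductor-like polarizable continuum model of acetonitrile, in electronic energy, above the complex of the two partners. Beside it stands a barrier of 14.2 kcal/mol at ωB97M-V/def2-TZVP//B3LYP-D3(BJ)/ma-def2-SVP (with p functions on hydrogen) in a conductor-like polarizable continuum model of acetonitrile, in electronic energy, above the complex of the two partners.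

Now pass over the transition state, and go on watching S8 and Br5 on C4. How do the two bonds stand further along? 76% into the stretch of the path in which the bonds change, the electronic energy at B3LYP-D3(BJ)/ma-def2-SVP (with p functions on hydrogen) in a conductor-like polarizable continuum model of acetonitrile stands at 1.1 kcal/mol below the complex of the two partners; S8-C4 is 2.27 Å long (bond order 0.68), C4-Br5 is 2.98 Å long (0.07).

Note that the point at 76% of that stretch is not the path's end: its energy stands 19.9 kcal/mol above the minimum at the product end of the path. For the step as drawn, the calculation gives a -21.0 kcal/mol reaction energy at B3LYP-D3(BJ)/ma-def2-SVP (with p functions on hydrogen) in a conductor-like polarizable continuum model of acetonitrile, in electronic energy, between the minima at the two ends of the path.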